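`CC[C@@:9]1(c2ccccc2Cl)[CH2:3][C:5](=O)[O:8]1`

An ethyl group and an ortho-chlorophenyl group sit on C9 in the reaction as drawn, `CC[C@@:9]1(c2ccccc2Cl)[CH2:3][C:5](=O)[O:8]1>>CC[C:9](c1ccccc1Cl)=[CH2:3].O=[C:5]=[O:8]`. The step drawn here, read from left to right, is a loss of carbon dioxide from a beta-lactone ([2+2] cycloreversion to an alkene). The reactant holds a four-membered ring that carries an oxygen atom and a carbonyl group. In this ring C9 is bonded to the methylene carbon C3, C3 to the carbonyl carbon C5, C5 to the ring oxygen O8, and O8 back to C9. C5 also carries the carbonyl oxygen, which has no label. C9 bears no hydrogen and is a stereocentre with its configuration drawn. The chlorine stands on the aryl carbon next to the one bonded to C9. The product side holds two molecules. One is an alkene whose double bond joins C9 to the methylene end C3, and C9 is no stereocentre there. The other is carbon dioxide, in which C5 carries O8 and the unlabelled oxygen. C3-C5 breaks, and C9-O8 breaks. C3-C9 rises to a double bond, and O8-C5 rises to a double bond. Each bonded pair of atoms on the product side is already a bonded pair in the reactant. By reaction energy is meant the difference between the separate, relaxed molecules of the two sides; the comparison is of electronic energies in the gas phase; both levels are run on one set of geometries, from B3LYP-D3(BJ)/def2-SVP. This step's reaction energy reads -6.3 kcal/mol at M06-2X/def2-TZVP and -4.7 kcal/mol at ωB97M-V/def2-TZVP, a shift of +1.6 kcal/mol. In this class, with 172 steps counted, the median shift is +1.9 kcal/mol and eight of ten fall between +1.2 kcal/mol and +2.3 kcal/mol; this step is among those counted and lies inside that span. With a further step of this class in hand, the estimate of the reaction energy at ωB97M-V/def2-TZVP is the value at M06-2X/def2-TZVP plus 1.9 kcal/mol, give or take 0.7 kcal/mol, as far as that span reaches from the median; what the margin covers is the shift's spread among the counted steps, not the error of either level. For this step the rule yields -6.3 kcal/mol plus 1.9 kcal/mol, that is -4.4 kcal/mol; the value computed at ωB97M-V/def2-TZVP is -4.7 kcal/mol; the two values lie 0.3 kcal/mol apart, inside the margin.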